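Which groups sit on or next to the reacting atoms in `C[C:6]1=[CH:11][CH2:10][CH2:8][CH:5]=[C:1]1c1ccncc1.Cl[C:7]#[CH:12]>>C[c:6]1[cH:11][cH:10][cH:8][cH:5][c:1]1-c1ccncc1.Cl[CH:7]=[CH2:12]`?

The step drawn here, read from left to right, is a transfer of two hydrogens from a cyclohexadiene to an alkyne, drawn as one step.

The cyclohexadiene is a six-membered carbon ring with two adjacent methylene carbons, C10 and C8. H10 is one of the two hydrogens on C10, and H8 is one of the two on C8. C10 is bonded to C11, and C8 to C5. C6-C11 and C5-C1 are the two ring double bonds, joined through the single bond C1-C6. C6 bears a methyl group, and C1 bears a pyridine ring through the carbon opposite its nitrogen. In the alkyne, C7 bears chlorine and C12 bears a hydrogen.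

Which bonds change between these atoms? H10-C10 breaks and H10-C12 forms, so H10 ends on the alkyne's terminal carbon. C8-H8 breaks and H8-C7 forms, so H8 ends on the carbon that holds the chlorine.

What is new in the products? The six-membered ring is a benzene ring, in which C10 and C8 each bear one hydrogen. C10-C8, C10-C11, C8-C5 and C1-C6, all single bonds in the cyclohexadiene, gain double-bond character, and C5-C1 and C6-C11 are drawn as bonds of that benzene ring. The alkyne has become vinyl chloride: C12-C7 is a double bond, C7 bears chlorine and the former H8, and C12 bears two hydrogens, the former H10 among them.

Barriers from the separated molecules, in electronic energy, in the gas phase, on geometries optimised at B3LYP-D3(BJ)/def2-SVP. The barrier of this step: 22.4 kcal/mol at B3LYP-D3(BJ)/def2-SVP; 33.2 kcal/mol at ωB97M-V/def2-TZVP; the move, +10.8 kcal/mol. The moves of 46 steps computed alike in its class have the median +11.0 kcal/mol; eight of ten are found in the span from +10.8 kcal/mol to +11.4 kcal/mol: this step lies at the lower edge of that span. The barrier at ωB97M-V/def2-TZVP of a next step computed alike is estimated by its barrier at B3LYP-D3(BJ)/def2-SVP with the class's median added, give or take 0.4 kcal/mol: it held in eight of ten or more of these steps. By themselves this step's two barriers differ by 10.8 kcal/mol; once the median is added the distance is 0.2 kcal/mol (the sum: 33.4 kcal/mol): within the allowance. This step belongs to the 46 steps counted.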